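Which groups sit on the reacting atoms? In `CC(C)C/[C:8](C)=[S+:1]/[O-:6].N#C[C:5]#[C:9]C#N>>CC(C)C[C@:8]1(C)[S:1][O:6][C:9](C#N)=[C:5]1C#N`, C8 carries a methyl group and an isobutyl group and is doubly bonded to S1, and S1 carries O6, with a positive formal charge drawn on sulfur and a negative one on oxygen. In the other partner, C5 and C9 are the two carbons of a triple bond, and each carries one cyano group.

Which atoms meet? The chain C8, S1, O6 has a carbon at one end and an oxygen at the other, and the alkyne offers its two carbons. C8 bonds to C5 and O6 bonds to C9. C5 and C9 are alike as drawn, so the two ways of pairing the ends give one and the same connectivity. No reacting atom carries a hydrogen, so no hydrogen shifts in this step. Every atom of the two partners ends up in the product.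

What does the product look like? It is `CC(C)C[C@:8]1(C)[S:1][O:6][C:9](C#N)=[C:5]1C#N`, with a five-membered ring running C8, S1, O6, C9, C5 and back to C8. The ring closes as C8-C5 forms and O6-C9 forms in the same step. C8-S1 drops to a single bond, and the formal charges on sulfur and oxygen are gone from the drawing. Both cyano groups stay on the ring, now on the carbons of a double bond. The methyl and isobutyl groups stay on C8, which bears four different groups in the product and is a stereocentre.

What shape does the step pass through? At the saddle point the reacting atoms form a ring of five atoms: C8, S1, O6, C9 and C5.

How high is the barrier to closing this ring? No structure was relaxed in a solvent: each number there rests on single points at the gas-phase geometries and is set against the gas phase; energies are electronic, at B3LYP-D3(BJ)/def2-SVP, the barrier counted from the complex of the two partners; 0.5 kcal/mol or less counts as about the same. The calculation gives the step a barrier of 15.5 kcal/mol in the gas phase.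

For acetonitrile, the conductor-like model lowers the barrier by 1.1 kcal/mol; SMD lowers it by 1.4 kcal/mol. For toluene, the conductor-like model lowers the barrier by 0.6 kcal/mol; SMD lowers it by 0.5 kcal/mol: the second counts as about the same as in the gas phase. Between the two solvents in the conductor-like model the barrier differs by 0.5 kcal/mol, which counts as about the same.

By charge is meant the IAO charge. The labelled atoms are C8, S1 and O6 of the sulfur partner and C5 and C9 of the alkyne: C8-C5 and O6-C9 form, C8-S1 drops to a single bond, the triple bond C5-C9 becomes a double bond, and S1-O6 is drawn single on both sides. At the transition state the labelled atoms bear 0.33 e less charge, signs aside, than at the reactant end of the path. Of every 100 steps computed alike whose labelled atoms bear over 0.10 e less charge, signs aside, at the transition state, acetonitrile in the conductor-like model lowers the barrier in 31, leaves it about the same in 36 and raises it in 33: this step is one of the 31 with the lower barrier; in SMD acetonitrile lowers this step's barrier.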